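In `CC[C:3](C)=[N+:6]=[N-:2].C[C:5]#[C:1]c1ccccn1>>CC[C@:3]1(C)[N:6]=[N:2][C:5](C)=[C:1]1c1ccccn1`, the diazo carbon C3 carries an ethyl and a methyl group, while the alkyne has two different ends: C1 bears a pyridyl ring and C5 bears a methyl group. Two bonds form, C3-C1 and N2-C5, and the five atoms C3, N6, N2, C5 and C1 close a ring. C3-N6 drops to a single bond, and C1-C5 drops from a triple to a double bond. The step drawn here, read from left to right, is a 1,3-dipolar cycloaddition of a diazo compound to an alkyne.

The forecaster reasoned that the pyridyl ring would lower the empty orbital of the alkyne. The forecaster argued that a nucleophilic diazo carbon should attack the alkyne carbon remote from that ring. The forecaster judged the drawn pairing of C3 with C1 the less preferred one, which should raise the barrier. The forecaster thought the step demanding for a fully substituted diazo carbon meeting an internal alkyne. For the energy released, the forecaster reasoned that two pi bonds were traded for two new sigma bonds. It expected the high energy of the diazo compound to pay for the step and the quaternary centre to temper the release.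

What follows is electronic energy at ωB97M-V/def2-TZVP on geometries from B3LYP-D3(BJ)/def2-SVP in the gas phase, with each barrier counted from the separated molecules, wherever nothing else is named. The calculation places the saddle point behind a barrier of 9.9 kcal/mol above the separated molecules, in electronic energy at ωB97M-V/def2-TZVP//B3LYP-D3(BJ)/def2-SVP in the gas phase. The blind forecast of 17.0 kcal/mol for the barrier in electronic energy above the separated molecules at ωB97M-V/def2-TZVP//B3LYP-D3(BJ)/def2-SVP in the gas phase was 7.1 kcal/mol too high.

The first correction gives a barrier of 11.0 kcal/mol above the separated molecules, in electronic energy with zero-point energy at ωB97M-V/def2-TZVP//B3LYP-D3(BJ)/def2-SVP in the gas phase. Next comes a barrier of 10.3 kcal/mol above the separated molecules, in enthalpy at ωB97M-V/def2-TZVP//B3LYP-D3(BJ)/def2-SVP in the gas phase. The quantity that enters a rate constant is the reversible work of carrying the reactants to the saddle point at fixed temperature and pressure. On that scale the step has a barrier of 25.4 kcal/mol above the separated molecules, in free energy (harmonic, 1 atm) at ωB97M-V/def2-TZVP//B3LYP-D3(BJ)/def2-SVP in the gas phase. Grimme's treatment of the low modes brings a barrier of 25.5 kcal/mol above the separated molecules, in free energy (low modes after Grimme, 1 atm) at ωB97M-V/def2-TZVP//B3LYP-D3(BJ)/def2-SVP in the gas phase. A change of standard state gives a barrier of 23.5 kcal/mol above the separated molecules, in free energy (harmonic, 1 M) at ωB97M-V/def2-TZVP//B3LYP-D3(BJ)/def2-SVP in the gas phase. Both changes at once give a barrier of 23.6 kcal/mol above the separated molecules, in free energy (low modes after Grimme, 1 M) at ωB97M-V/def2-TZVP//B3LYP-D3(BJ)/def2-SVP in the gas phase.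

The path ends with a -55.6 kcal/mol reaction energy between the minima at the two ends of the path, in electronic energy at ωB97M-V/def2-TZVP//B3LYP-D3(BJ)/def2-SVP in the gas phase. The same minima give a -50.4 kcal/mol reaction energy between the minima at the two ends of the path, in electronic energy at B3LYP-D3(BJ)/def2-SVP in the gas phase. The overall reaction has a -62.8 kcal/mol reaction energy between the separate, relaxed molecules of the two sides, in electronic energy at ωB97M-V/def2-TZVP//B3LYP-D3(BJ)/def2-SVP in the gas phase. The blind forecast of -45.0 kcal/mol for the reaction energy in electronic energy between the separate, relaxed molecules of the two sides at ωB97M-V/def2-TZVP//B3LYP-D3(BJ)/def2-SVP in the gas phase was 17.8 kcal/mol too high.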